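Which bonds have to change in `CC(C)(C)Oc1ccc(-[c:1]2[n:6][s:7][c:2](=O)[o:5]2)cc1>>CC(C)(C)Oc1ccc([C:1]#[N+:6][S-:7])cc1.O=[C:2]=[O:5]`? Read from the labels, two bonds break, C1-O5 and S7-C2, and none forms between atoms that were apart. The ring on the left has five atoms, C1, N6, S7, C2 and O5, and C1 carries the aryl ring with its tert-butoxy group. Cutting C1-O5 and S7-C2 takes C2 and O5 out of that ring along with the carbonyl oxygen on C2, and the unit that leaves is carbon dioxide. C2-O5 rises to a double bond there. C1, N6 and S7 remain as a chain, with C1-N6 drawn as a triple bond, a positive charge on N6 and a negative charge on S7. The step drawn here, read from left to right, is a loss of carbon dioxide from a 1,3,4-oxathiazol-2-one to a nitrile sulfide.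

Before any height is quoted, a sceptic has to ask where the structures come from. The saddle point and the minima on both sides were optimised at B3LYP-D3(BJ)/def2-SVP, and each other level is a single point on those geometries. What, then, does a change of level do to the barrier of this one step? How high does the barrier stand at each level? And what of the energy between the two sides? Energies are given in electronic energy at B3LYP-D3(BJ)/def2-SVP in the gas phase, unless something else is named, and a barrier is counted from the reactant at its lowest located minimum.

Take one single point first, on the structures already in hand. Going from B3LYP-D3(BJ)/def2-SVP to PBE0-D3(BJ)/def2-TZVP//B3LYP-D3(BJ)/def2-SVP, in electronic energy in the gas phase, raises the barrier, counted from the reactant at its lowest located minimum, by 6.5 kcal/mol. The same question goes to the other single point. Going from B3LYP-D3(BJ)/def2-SVP to ωB97X-D/def2-SVP//B3LYP-D3(BJ)/def2-SVP, in electronic energy in the gas phase, raises the barrier, counted from the reactant at its lowest located minimum, by 6.3 kcal/mol.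

A shift gives a difference; what is the height itself at each level? Keeping the structures of the saddle point and of the minima on both sides as B3LYP-D3(BJ)/def2-SVP gave them, the barrier in electronic energy above the reactant at its lowest located minimum in the gas phase is 33.0 kcal/mol at B3LYP-D3(BJ)/def2-SVP, 39.5 kcal/mol at PBE0-D3(BJ)/def2-TZVP and 39.3 kcal/mol at ωB97X-D/def2-SVP.

That leaves the ring compound set against the nitrile sulfide and carbon dioxide: how far apart do the two sides lie? The calculation finds a 14.7 kcal/mol reaction energy in electronic energy between the separate, relaxed molecules of the two sides at B3LYP-D3(BJ)/def2-SVP in the gas phase. Next stands a 21.1 kcal/mol reaction energy in electronic energy between the separate, relaxed molecules of the two sides at PBE0-D3(BJ)/def2-TZVP//B3LYP-D3(BJ)/def2-SVP in the gas phase. Then comes an 18.5 kcal/mol reaction energy in electronic energy between the separate, relaxed molecules of the two sides at ωB97X-D/def2-SVP//B3LYP-D3(BJ)/def2-SVP in the gas phase.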